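What changes in `C[c:8]1nc[cH:7][n:3][n:4]1.CO[C:9]#[C:6]C>>CO[c:9]1[c:8](C)nc[cH:7][c:6]1C.[N:3]#[N:4]`, and how far does the barrier of this step depend on the calculation behind it?

Two bonds have to be made, C8-C9 and C7-C6, and two have to be broken, C8-N4 and N3-C7. As drawn, from left to right, this step is a Diels-Alder reaction of a triazine or pyridazine with an alkyne in which dinitrogen leaves in the same kinetic step. From the saddle point the path followed at this level leads down to the aromatic ring and dinitrogen and passes the bicyclic adduct's geometry without stopping at a minimum.

Take the ring partner, `C[c:8]1nc[cH:7][n:3][n:4]1`, a six-membered ring with three nitrogen atoms. N3 and N4 are neighbours in it, and each is joined on its other side to a reacting carbon: N3 to C7, N4 to C8. C8 carries a methyl group and C7 a hydrogen. C8 and C7 are linked through N4 and N3 along one path round the ring, and through the third nitrogen and one further carbon along the other. The second partner, `CO[C:9]#[C:6]C`, is an alkyne with a triple bond between C9 and C6. C9 carries a methoxy group through its oxygen, and C6 carries a methyl group. N3 and N4, cut from C7 and C8, leave joined to each other as `N#N`. The six-membered ring of `CO[c:9]1[c:6](C)[cH:7]cn[c:8]1C` is new: a pyridine in which C9 bears the methoxy group, C8 and C6 each a methyl group, and C7 a hydrogen.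

Geometries from B3LYP-D3(BJ)/def2-SVP; on them electronic energies in the gas phase, barriers from the separated molecules. This step's barrier reads 26.3 kcal/mol at M06-2X/def2-TZVP and 25.7 kcal/mol at ωB97M-V/def2-TZVP, a move by -0.6 kcal/mol. In its class 296 steps are computed alike, median move -0.5 kcal/mol; between -1.0 kcal/mol and -0.1 kcal/mol fall eight of ten moves: this step lies inside that span. Little comes from the class's median move, -0.5 kcal/mol, so look to the allowance; on a next step computed alike the M06-2X/def2-TZVP barrier and the class's median together estimate the barrier that ωB97M-V/def2-TZVP would give, allowance 0.5 kcal/mol: in eight of ten cases or more a counted step stayed within the allowance. 0.6 kcal/mol is this step's miss with nothing added, 0.1 kcal/mol its miss with the median added (26.3 kcal/mol gives 25.8 kcal/mol, against 25.7 kcal/mol at ωB97M-V/def2-TZVP); the second is within the allowance. This step is itself among the 296 steps counted.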